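Student: What happens in `CC[CH2:4][C:9]1([Se@@:6](C)=[O:7])CCCC1>>CC[CH:4]=[C:9]1CCCC1.C[Se:6][OH:7]`, and how high is its barrier?

Tutor: Begin with the bonds that have to change: H4-O7 forms, H4-C4 breaks and C9-Se6 breaks. As drawn, from left to right, this step is a selenoxide syn elimination. The reactant holds a five-membered carbon ring. One carbon of that ring, C9, bears two substituents: the selenium atom Se6 and a propyl chain attached through C4. Se6 is drawn as a stereocentre; besides C9 it carries a methyl group and the oxygen O7, to which it is drawn with a double bond. C4 bears H4, another hydrogen and an ethyl group. Two molecules result. In the alkene, C4-C9 rises to a double bond that stands outside the ring, and C4 now bears one hydrogen and the ethyl group. In the small selenium molecule, Se6 bears the methyl group and a single bond to O7, and O7 now bears the former H4. Barriers from the reactant at its lowest located minimum, in electronic energy, in the gas phase, on geometries optimised at B3LYP-D3(BJ)/def2-SVP. 16.7 kcal/mol at B3LYP-D3(BJ)/def2-SVP, 18.9 kcal/mol at B3LYP-D3(BJ)/def2-TZVP: this step's barrier moves by +2.2 kcal/mol between the two. Computed alike, 151 steps of its class show a median move of +2.6 kcal/mol; eight of ten moves range from +1.6 kcal/mol to +3.2 kcal/mol: this step lies inside that span. The B3LYP-D3(BJ)/def2-TZVP barrier of a next step computed alike is estimated from its B3LYP-D3(BJ)/def2-SVP barrier by adding the class's median, and 1.0 kcal/mol is the allowance: among the steps counted the allowance covered eight of ten or more. With nothing added this step's barriers at B3LYP-D3(BJ)/def2-SVP and at B3LYP-D3(BJ)/def2-TZVP lie 2.2 kcal/mol apart; the sum with the median is 19.3 kcal/mol, 0.4 kcal/mol the distance left: within the allowance. The 151 steps counted include this step.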